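In `CC(=O)O[C:1](=[CH2:2])[CH-:5][N+:4]#[C:7]C>>CC(=O)O[C:1]1=[CH:5][N:4]=[C:7](C)[CH2:2]1`, an acetoxy group sits on C1 through its ester oxygen and a methyl group sits on C7, while C2 is a methylene end and C5 bears one hydrogen. The reactant is an open-chain molecule with two formal charges: the negative one on C5 and the positive one on N4. Along its reacting chain, C2 is doubly bonded to C1, C1 is singly bonded to C5, C5 is singly bonded to N4, and N4 is triply bonded to C7. The two ends of this chain are C2 and C7. In the step, the new bond C7-C2 forms and closes the chain. C1-C2 drops to a single bond, C5-C1 rises to a double bond, and the triple bond C7-N4 drops to a double bond. No bond breaks. The product is neutral and holds a new ring of five atoms, one of them the nitrogen N4, in which C2 is a methylene carbon bonded to C7.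

The numbers of 53 reactions of our own computing, each, as drawn, a 1,5-electrocyclisation of a C-vinyl nitrile ylide, stand together on a card (a summary in numbers, counted over reactions of one class) of this reaction's class; all of them start from a nitrile ylide with a prop-1-en-2-yl group on the carbanion carbon and a carbon group on the nitrile carbon, a C-vinyl nitrile ylide with methyl on the nitrile carbon and a group on the inner carbon of the vinyl group or a C-vinyl nitrile ylide with a para-substituted phenyl ring on the nitrile carbon. Energies are electronic energies at ωB97M-V/def2-TZVP//B3LYP-D3(BJ)/def2-SVP in the gas phase; a barrier counts from the minimum at the reactant end of the path. 9.9 kcal/mol is the card's median barrier, and 9.1 kcal/mol to 10.8 kcal/mol holds eight of ten of its barriers. The card's test on itself: each member is left out in turn and given the median of the others; the mean absolute error is 0.6 kcal/mol, and 100% of the estimates lie within two kcal/mol. The estimate for this reaction is 9.9 kcal/mol: the median of the members beside it. Computed for this reaction itself, the barrier is 9.9 kcal/mol. This barrier lies inside the span in which eight of ten of the card's barriers lie. Estimate and calculation agree to the tenth, where the card's mean error is 0.6 kcal/mol. At the saddle point, C7-C2 measures 2.43 Å to 2.46 Å in eight of ten of the card's reactions, 2.45 Å by the card's estimate and 2.45 Å in the calculation.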